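The task is to say, for `CC[C:2](C(=O)OC)=[N+:4]=[N-:7].c1coc([C:5]#[CH:9])n1>>CC[C@@:2]1(C(=O)OC)[N:4]=[N:7][CH:9]=[C:5]1c1ncco1`, what the barrier is, what lengths C2-C5 and N7-C9 have at the transition state, and where that transition state lies on the path.

On seeing the structures the forecaster reasoned that the ester group on C2 would lower the nucleophilicity of that carbon. As drawn, from left to right, this step is a 1,3-dipolar cycloaddition of a diazo compound to an alkyne. Partner A is `CC[C:2](=[N+:4]=[N-:7])C(=O)OC`, which bears C2, N4 and N7, and partner B is `[CH:9]#[C:5]c1ncco1`, which bears C5 and C9. As drawn, C2 carries an ethyl group and the ester group, C5 carries the oxazole ring, and C9 carries a hydrogen. Two new bonds form, C2-C5 and N7-C9. C2-N4 drops to a single bond and C5-C9 drops to a double bond. The product holds a five-membered ring.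

The forecaster judged the oxazole ring on C5 to be only a mild activator of the alkyne. The forecaster argued that neither partner would be strongly polarized toward the other, so the barrier should be moderately demanding above the complex of the two partners. The forecaster reasoned that C2 would be the nucleophilic end of the dipole and, mistakenly, that C5 would be the more electrophilic alkyne carbon through its conjugation with the ring, though conjugation with an acceptor ring makes the far carbon, C9, the more electrophilic one. It concluded that C2-C5 should carry the greater part of the new bonding and be the shorter forming bond, and that N7-C9 should trail it. The forecaster assumed that the exothermic step would keep the transition state from being late. It judged that the shortening of the bonds and the bending of the alkyne should still put the transition state in the central region.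

Now the calculation. The setting, unless another is named: electronic energy, ωB97M-V/def2-TZVP//B3LYP-D3(BJ)/def2-SVP, the gas phase, with a barrier measured from the complex of the two partners. The saddle point, with the ester carbonyl group s-trans to the reacting C2-N4 double bond, has a single imaginary frequency of 450i cm-1. How high is the climb? The calculation gives a barrier that comes to 21.4 kcal/mol in electronic energy above the complex of the two partners at ωB97M-V/def2-TZVP//B3LYP-D3(BJ)/def2-SVP in the gas phase. The blind forecast of 20.0 kcal/mol for the barrier in electronic energy above the complex of the two partners at ωB97M-V/def2-TZVP//B3LYP-D3(BJ)/def2-SVP in the gas phase came out 1.4 kcal/mol too low, which counts as a hit. Beyond the saddle point the path ends with a -46.5 kcal/mol reaction energy in electronic energy between the minima at the two ends of the path at ωB97M-V/def2-TZVP//B3LYP-D3(BJ)/def2-SVP in the gas phase.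

Next come the distances across the closing ring. The optimised structure has C2-C5 measuring 2.30 Å at the transition state. The forecast of 2.25 Å for C2-C5 came out 0.05 Å too short, which counts as a hit. The other forming bond comes to N7-C9 measuring 2.12 Å. The forecast of 2.40 Å for N7-C9 came out 0.28 Å too long. The closed ring then has C2-C5 measuring 1.51 Å at the product end of the path and N7-C9 measuring 1.42 Å.

Charges are IAO charges and bond orders are Wiberg bond orders in the IAO basis, at B3LYP-D3(BJ)/def2-SVP. Charge has moved between the molecules at the saddle point: partner A has given up 0.11 e of charge at the transition state, and partner B has taken up 0.11 e of charge at the transition state. On the frontier orbitals, the gap from the HOMO of partner A to the LUMO of partner B at B3LYP-D3(BJ)/def2-SVP, 5.0 eV, and the gap from the HOMO of partner B to the LUMO of partner A at B3LYP-D3(BJ)/def2-SVP, 5.0 eV, are about the same.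

How far have the bonds come? The same structure has C2-C5 with a bond order of 0.26 at the transition state and N7-C9 with a bond order of 0.35. The guess that C2-C5 would be the shorter of these bonds and carry the greater part of the new bonding does not hold. Alongside them stand C2-N4 with a bond order of 1.25, C5-C9 with a bond order of 2.45 and N4-N7 with a bond order of 2.26. C2-C5 stands at 27% of its change in bond order, and N7-C9 stands at 31% of its change in bond order. N7-C9 and C2-C5 are about equally far along at the transition state, with a synchronicity of 0.93 at the transition state. Along the path the bonds change in one stage. On average the two forming bonds stand at 29% of their change in bond order at the transition state. The blind forecast that the transition state would be central does not hold: the transition state is early.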